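`FC(F)[C:6]1=[CH:1][C@@H:3](c2ccccc2)[N:8]=[N:5][CH2:9]1>>FC(F)[C:6](/[CH:1]=[CH:3]/c1ccccc1)=[CH2:9].[N:8]#[N:5]`

`N#CC[C:6]1=[CH:1][C@@H:3](c2ccccc2)[N:8]=[N:5][CH2:9]1>>N#CC[C:6](/[CH:1]=[CH:3]/c1ccccc1)=[CH2:9].[N:8]#[N:5]`

Taken from left to right as drawn, each of the two reactions is a retro-Diels-Alder loss of dinitrogen from a 3,6-dihydropyridazine to a diene.

The single change between the two structures is the group on C6: a difluoromethyl group in the difluoromethyl member, a cyanomethyl group in the cyanomethyl member. On the left-hand side of each reaction stands one molecule, a six-membered ring that runs C6, C1, C3, N8, N5, C9 and back to C6, with a phenyl group on C3. On the right-hand side stand two molecules: dinitrogen, made up of N5 and N8, and an open-chain diene whose four-carbon backbone runs C9, C6, C1, C3, with the phenyl group on C3. In both members the same bonds change. C3-N8 and C9-N5 are gone on the right-hand side, which leaves both nitrogen atoms with no bond to carbon. C1-C6 drops to a single bond, C1-C3 rises to a double bond, and C6-C9 rises to a double bond. N5-N8, a double bond on the left-hand side, is a triple bond on the right-hand side. The varied group is bonded to C6 on both sides, so it sits on an atom whose bonds change. C6 holds neither of the two bonds that break. Counted from C6 on the left-hand side, C9 of C9-N5 is one bond away, and C3 of C3-N8 two bonds away.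

Which member has the lower, that is the more negative, reaction energy is said only for differences above 1.0 kcal/mol; one definition serves both members: right-hand side less left-hand side, taken between the separate, relaxed molecules of the two sides; only the medium changes; the reaction energies stay electronic and at B3LYP-D3(BJ)/def2-SVP; the four numbers rest on the structures optimised in the gas phase. The reaction energies in the gas phase are -35.8 kcal/mol (the difluoromethyl member) and -36.8 kcal/mol (the cyanomethyl member): a difference of 1.0 kcal/mol, too close to call. The difluoromethyl member has a reaction energy of -32.8 kcal/mol in a conductor-like polarizable continuum model of acetonitrile, the cyanomethyl member one of -34.0 kcal/mol: a difference of 1.2 kcal/mol, and the cyanomethyl member lies lower. On paper, the cyanomethyl member's reaction forwards and the difluoromethyl member's backwards add up to an exchange, whose energy is the cyanomethyl member's reaction energy less the difluoromethyl member's. The step from the gas phase to the conductor-like model of acetonitrile changes the reaction energy of the difluoromethyl member by +3.0 kcal/mol and that of the cyanomethyl member by +2.8 kcal/mol; with its sign, the difference is -1.0 kcal/mol before and -1.2 kcal/mol after the change, 0.2 kcal/mol apart. From 253 reactions of this class 315 pairs were formed and counted: the median sizes are 3.2 kcal/mol for the shift of a reaction energy and 0.4 kcal/mol for the change of a difference; in eight pairs out of ten the change stays at 0.8 kcal/mol or less; a lower member can be named in the gas phase in 240 pairs: in the conductor-like model of acetonitrile the same member is lower in 221, the other in 1, and the call is too close in 18; the pairs counted for the class include this pair. For one more pair from the class, the difference in the gas phase serves as the estimate in the conductor-like model of acetonitrile, to within 0.8 kcal/mol eight times out of ten; the ranking is kept in 221 of 240 ranked pairs; single reaction energies are shifted at least twice as much, 3.2 kcal/mol against 0.4 kcal/mol in the median; the 0.8 kcal/mol reflects how the differences scatter, not how accurate the continuum model is. Carried over unchanged, this pair's difference would be off by 0.2 kcal/mol, within the 0.8 kcal/mol allowed; in the gas phase no lower member can be named, while in the conductor-like model of acetonitrile the cyanomethyl member lies lower.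

How often such an estimate holds was counted on some computed cases of the class; for further cases it may hold less often.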